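Question: for the step `C=[C:1](N)[O:5][N:8]=[CH2:3]>>C=[C:1](N)[N+:8]([O-:5])=[CH2:3]`, how does the computed barrier differ among the levels of theory applied to it?

Answer. Two bonds have to change places. C1-N8 forms and C1-O5 breaks. In the reactant `C=[C:1](N)[O:5][N:8]=[CH2:3]` the carbon C1, which carries an amino group and a terminal methylene group, is bonded to the oxygen O5, and O5 is bonded to the nitrogen N8 of the imine unit whose carbon is C3. In the product `C=[C:1](N)[N+:8]([O-:5])=[CH2:3]` the same C1 is bonded to N8 itself. O5 stays attached to N8 throughout, so the vinyl carbon migrates from one atom of the oxygen-nitrogen pair to its neighbour. As drawn, the product carries a positive formal charge on N8 and a negative one on O5, while the reactant is drawn without formal charges. The atoms are the same on both sides, and the step is a rearrangement within one molecule.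

The saddle point and the minima on both sides of it were optimised at B3LYP-D3(BJ)/def2-SVP in the gas phase. The other two levels enter as single points on those structures. A word on conventions comes now: unless something else is named, an energy here is an electronic energy at B3LYP-D3(BJ)/def2-SVP in the gas phase, and a barrier is counted from the minimum at the reactant end of the path.

What is open? How high is the climb to the saddle point where C1 passes from O5 to N8? What does each of the other two levels do to that number? And what does the rearrangement cost between its two end minima?

The shifts come ahead of the values. For the single points with the one alternative, going from B3LYP-D3(BJ)/def2-SVP to M06-2X/def2-TZVP//B3LYP-D3(BJ)/def2-SVP, in electronic energy in the gas phase, raises the barrier, counted from the minimum at the reactant end of the path, by 2.4 kcal/mol. For the other, going from B3LYP-D3(BJ)/def2-SVP to ωB97M-V/def2-TZVP//B3LYP-D3(BJ)/def2-SVP, in electronic energy in the gas phase, moves the barrier, counted from the minimum at the reactant end of the path, by 0.9 kcal/mol, which counts as about the same.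

Now the barriers themselves, in the same order of levels: with the saddle point and the minima on both sides kept as optimised at B3LYP-D3(BJ)/def2-SVP, the barrier in electronic energy above the minimum at the reactant end of the path in the gas phase comes to 61.6 kcal/mol at B3LYP-D3(BJ)/def2-SVP, 64.0 kcal/mol at M06-2X/def2-TZVP and 62.4 kcal/mol at ωB97M-V/def2-TZVP.

The reaction energies remain, again level by level. The optimisation level yields a reaction energy of 4.6 kcal/mol in electronic energy between the minima at the two ends of the path at B3LYP-D3(BJ)/def2-SVP in the gas phase. Next stands a reaction energy of 7.5 kcal/mol in electronic energy between the minima at the two ends of the path at M06-2X/def2-TZVP//B3LYP-D3(BJ)/def2-SVP in the gas phase. The third entry is a reaction energy of 7.6 kcal/mol in electronic energy between the minima at the two ends of the path at ωB97M-V/def2-TZVP//B3LYP-D3(BJ)/def2-SVP in the gas phase.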